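Start with what sits on the reacting atoms. The starting ether, `Clc1ccc([C:3]([O:7][CH2:6][CH:4]=[CH2:2])=[CH2:5])cc1`, has an oxygen, O7, with a different unsaturated arm on each side. One arm is the vinyl part: C3 is bonded to O7, carries the para-chlorophenyl ring, and is double-bonded to the methylene end C5. The other arm is a plain allyl group: the methylene C6 on oxygen, then C4 with its one hydrogen, then the methylene end C2. Apart from the aryl ring on C3, the reacting atoms carry only hydrogen. The chlorine sits at the opposite end of the aryl ring from C3.

The whole change is `Clc1ccc([C:3]([O:7][CH2:6][CH:4]=[CH2:2])=[CH2:5])cc1>>Clc1ccc([C:3](=[O:7])[CH2:5][CH2:2][CH:4]=[CH2:6])cc1`. The two methylene ends meet, and C5-C2 forms. On the other side of the chain, O7-C6 breaks. The remaining four bonds shift along: C3-O7 rises to a double bond, C6-C4 rises to a double bond, C5-C3 drops to a single bond, and C4-C2 drops to a single bond. What comes out is the aryl ketone `C=CCCC(=O)c1ccc(Cl)cc1`, with a butenyl chain on the carbonyl carbon.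

At the transition state the reacting atoms form a ring of six atoms. Here lies the fork. The bonds that change are the same on both paths, and so is the product; the paths differ only in the shape of that ring, and they go by the names chair and boat.

What would one expect from the structures alone? The forecaster reasoned that the chair would let all six centres stagger and would keep the two partial bonds well aligned. It thought that the boat would bring C3 and C4 close to each other across the ring, that it would eclipse the bonds along both edges, and that the overlap between the two partial bonds would suffer. The forecaster judged that the aryl group on C3 would stabilise both shapes to a like degree, and it thought that the remote chlorine would leave the ordering alone. It reasoned that nothing in the substrate, such as a ring constraint, would help the boat. The forecaster expected that the chair path would have the lower barrier, with a gap of the size it thought usual for an open-chain ether of this type.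

A word on bookkeeping: energies are given in electronic energy at ωB97M-V/def2-TZVP//B3LYP-D3(BJ)/def2-SVP in the gas phase, unless something else is named, and a barrier is counted from the reactant at its lowest located minimum. On the ordering of the two shapes, the blind forecast that the chair path would have the lower barrier holds: the barrier in electronic energy above the reactant at its lowest located minimum at ωB97M-V/def2-TZVP//B3LYP-D3(BJ)/def2-SVP in the gas phase on the chair path, 29.6 kcal/mol, is lower than that on the boat path, 34.2 kcal/mol. The blind forecast of 5.5 kcal/mol for the gap by which the chair path would lie below the other, both barriers taken in electronic energy above the reactant at its lowest located minimum at ωB97M-V/def2-TZVP//B3LYP-D3(BJ)/def2-SVP in the gas phase, came out 0.9 kcal/mol too large, which counts as a hit.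

The product side is shared, and the reaction energy in electronic energy between the separate, relaxed molecules of the two sides at ωB97M-V/def2-TZVP//B3LYP-D3(BJ)/def2-SVP in the gas phase on the boat path, -20.7 kcal/mol, and that on the chair path, -20.7 kcal/mol, are about the same. With the two barriers side by side, the barrier in electronic energy above the reactant at its lowest located minimum at ωB97M-V/def2-TZVP//B3LYP-D3(BJ)/def2-SVP in the gas phase of the chair path lies 4.6 kcal/mol below that of the boat path.

Next, what sets the two saddle points apart. To be clear on terms, the bond orders are of Wiberg's kind, in the IAO basis and the charges are IAO charges, at B3LYP-D3(BJ)/def2-SVP. As to where each saddle point lies along its path, the transition state is central in both paths. A good deal is shared: the two paths are about the same in the mean share of their change in bond order that the two forming and breaking bonds have made, the charge on C5, the charge on O7, the charge on C6 and the charge on C2, all at the transition state. The evenness with which the six bonds change is one place where the shapes part: the synchronicity at the boat transition state, 0.71, is smaller than that at the chair transition state, 0.82. For the two bonds that are made and broken, at the boat transition state, C5-C2 is less advanced than O7-C6.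

The geometries were optimised with a simpler method, and the ordering can be looked at there too: the barrier in electronic energy above the reactant at its lowest located minimum at B3LYP-D3(BJ)/def2-SVP in the gas phase on the boat path, 28.5 kcal/mol, is higher than that on the chair path, 24.7 kcal/mol. The overall verdict of the calculation is that the chair path is favoured over the boat path, of the paths computed.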